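`C[C:8]1(C)[O:1][CH:7]=[C:6]1c1cccc(Cl)c1>>C[C:8](C)=[C:6](c1cccc(Cl)c1)[CH:7]=[O:1]`

`CCC(=O)[C:6]1=[CH:7][O:1][C:8]1(C)C>>CCC(=O)[C:6]([CH:7]=[O:1])=[C:8](C)C`

One class holds both reactions shown: taken from left to right as drawn, either one is a four-electron ring opening of a 2H-oxete.

A single group separates the two structures: the 3-chlorophenyl member carries a 3-chlorophenyl group on C6, and the propanoyl member carries a propanoyl group there. Each left-hand side is a four-membered ring of one oxygen atom and three carbon atoms, with one carbon-carbon double bond inside the ring. In both members, O1 links C7 and C8 in that ring, and the double bond joins C7 and C6. Each right-hand side is an open chain that ends in an aldehyde, with C7 as the aldehyde carbon and C6 doubly bonded to C8. The same bonds change in both members. O1-C8 breaks. O1-C7 rises to a double bond, C6-C8 rises to a double bond, and C7-C6 drops to a single bond. The changed group stands on C6 on both sides of each reaction, directly on an atom whose bonds change. In the 3-chlorophenyl member, a ring carbon is bonded to C6, and the chlorine atom sits at the meta position of that ring. In the propanoyl member, the carbonyl carbon of the group is bonded to C6.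

Reaction energies are ranked with their signs, the more negative being the lower, and not ranked at 1.0 kcal/mol or less apart; reactants and products keep the structures optimised at B3LYP-D3(BJ)/def2-SVP, at whichever level their energy is computed; a reaction energy is, for both members, the difference between the reactant and the product, each at its lowest located minimum, left-hand side subtracted from right-hand side; the reaction energies compared are electronic ones, for the gas phase. At M06-2X/def2-TZVP, -16.2 kcal/mol is computed as the reaction energy of the 3-chlorophenyl member, -13.4 kcal/mol as that of the propanoyl member; the 3-chlorophenyl member's reaction energy is the lower of the two, by 2.8 kcal/mol. The 3-chlorophenyl member's reaction energy at ωB97M-V/def2-TZVP amounts to -16.4 kcal/mol, the propanoyl member's to -12.9 kcal/mol, so that the 3-chlorophenyl member lies 3.5 kcal/mol lower. The difference, the propanoyl member's reaction energy less the 3-chlorophenyl member's, is what a formal exchange would cost or give: the propanoyl member's reaction forwards together with the 3-chlorophenyl member's backwards. On going from M06-2X/def2-TZVP to ωB97M-V/def2-TZVP the reaction energy of the 3-chlorophenyl member shifts by -0.2 kcal/mol, the one of the propanoyl member by +0.5 kcal/mol; that takes the difference from +2.8 kcal/mol to +3.5 kcal/mol: a change of 0.7 kcal/mol. For 368 pairs from 264 reactions of the class, one reaction energy shifts by 0.3 kcal/mol and a pair's difference by 0.4 kcal/mol (median sizes); in eight pairs out of ten the difference changes by 0.8 kcal/mol at most; a lower member is named at M06-2X/def2-TZVP in 296 pairs; at ωB97M-V/def2-TZVP that member stays lower in 280, gives way in none, and the call is too close in 16; this pair is part of that count. On a further pair from this class, the difference at ωB97M-V/def2-TZVP can be put equal to the one at M06-2X/def2-TZVP, a rule that is off by 0.8 kcal/mol or less eight times out of ten; the ranking is kept in 280 of 296 ranked pairs; for a single reaction energy the median shift, 0.3 kcal/mol, is not above the 0.4 kcal/mol by which a difference changes; the 0.8 kcal/mol reflects how the differences scatter, not how accurate either level is. Carried over unchanged, this pair's difference would be off by 0.7 kcal/mol, within the 0.8 kcal/mol allowed; the ranking is the same both times: the 3-chlorophenyl member lies lower at M06-2X/def2-TZVP and at ωB97M-V/def2-TZVP.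

How often such an estimate holds was counted on some computed cases of the class; for further cases it may hold less often.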